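`[H]/N=[CH:6]/[CH:3](C)/[C:9](N)=[C:5](\C)N`

Reading the drawing first. C3 carries a methyl group, a hydrogen and the iminomethyl carbon C6. Its neighbour C9 carries an amino group and is double-bonded to C5, and C5 carries a methyl group and a second amino group.

Reaction as drawn: `[H]/N=[CH:6]/[CH:3](C)/[C:9](N)=[C:5](\C)N>>[H]/N=[CH:6]/[C:5](C)(N)/[C:9](N)=[CH:3]\C`. So C6 moves from C3 to C5 across the chain C3, C9, C5. C5-C6 forms and C3-C6 breaks, while C3-C9 rises to a double bond and C9-C5 drops to a single bond.

What one would expect from the structures alone. The forecaster reasoned that a thermal shift of a saturated carbon group should have no low-energy concerted geometry, and mistakenly applied that here, where the migrating C6 is an unsaturated imine carbon. The forecaster reasoned that breaking C3-C6 would leave an allylic fragment over C3, C9 and C5 with two amino groups and two methyl groups on it. The forecaster thought that such a fragment should be well stabilized as a radical or as a carbanion-like piece, but the latter is mistaken: amino and methyl groups are donors, which favour a cation rather than a carbanion. It reasoned that the iminomethyl fragment could also hold unpaired or excess density on C6. The forecaster pictured a polarized transition state resembling a partly dissociated pair. The forecaster concluded that this would lower the cost relative to a plain alkyl shift, and it judged that the cost would remain a serious one.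

The forecaster expected C3-C6 to be largely broken before C5-C6 had made much progress. The forecaster judged reactant and product comparable in stability, so the transition state should sit near the middle of the path. The forecaster pictured a flat, nearly dissociated region on the path, and it concluded that the path would run in two stages.

Conventions for these notes: unless something else is named, an energy here is an electronic energy at B3LYP-D3(BJ)/def2-SVP in the gas phase, and a barrier is counted from the minimum at the reactant end of the path. By bond order is meant the Wiberg bond order in the IAO basis.

Two bonds to watch along the path: C5-C6 and C3-C6. At 26% of the stretch of the path in which the bonds change the electronic energy at B3LYP-D3(BJ)/def2-SVP in the gas phase is 41.7 kcal/mol above the minimum at the reactant end of the path, with C5-C6 at 2.03 Å (bond order 0.28), C3-C6 at 1.57 Å (0.91).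

Where does the transition state lie? The transition state comes at 45% of the stretch of the path in which the bonds change. The blind forecast that the transition state would be central holds: judged by how far the bond changes have come, the transition state is central.

The climb to that transition state comes out as a barrier in electronic energy above the minimum at the reactant end of the path at B3LYP-D3(BJ)/def2-SVP in the gas phase that comes to 53.3 kcal/mol. Beside it stands a barrier in electronic energy above the minimum at the reactant end of the path at ωB97M-V/def2-TZVP//B3LYP-D3(BJ)/def2-SVP in the gas phase that comes to 52.4 kcal/mol. On the height, the blind forecast of 38.0 kcal/mol for the barrier in electronic energy above the minimum at the reactant end of the path at B3LYP-D3(BJ)/def2-SVP in the gas phase lies 15.3 kcal/mol under the calculated value.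

Do C3-C6 and C5-C6 change together or one after the other? C5-C6 reaches half of its change at 39% of the stretch of the path in which the bonds change, and C3-C6 reaches half of its change at 58% of that stretch. The blind forecast that C3-C6 would change before C5-C6 along the path does not hold: along the path C5-C6 changes before C3-C6. As for the shape of the path, the forecast that the path would run in two stages does not hold: the path runs in one stage.

Now C5-C6 and C3-C6 again. At 99% of the stretch of the path in which the bonds change the electronic energy at B3LYP-D3(BJ)/def2-SVP in the gas phase is 17.5 kcal/mol above the minimum at the reactant end of the path, with C5-C6 at 1.55 Å (bond order 0.93), C3-C6 at 2.49 Å (0.08).

The point at 99% of that stretch is not the path's end: its energy stands 18.8 kcal/mol above the minimum at the product end of the path. The step comes with a -1.3 kcal/mol reaction energy in electronic energy between the minima at the two ends of the path at B3LYP-D3(BJ)/def2-SVP in the gas phase.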